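`C/[CH:5]=[CH:3]/[CH:2]=[CH2:8].O=C[C:7](Cl)=[CH2:1]`

One group is swapped between these two reactions, and it sits on C5 of the diene: methyl in one, methoxymethyl in the other. The methyl member is drawn as `C/[CH:5]=[CH:3]/[CH:2]=[CH2:8].O=C[C:7](Cl)=[CH2:1]>>C[C@@H:5]1[CH:3]=[CH:2][CH2:8][C@:7](Cl)(C=O)[CH2:1]1`. The methoxymethyl member carries the diene `[CH2:8]=[CH:2]/[CH:3]=[CH:5]/COC` and meets the same partner, `[CH2:1]=[C:7](Cl)C=O`. Reading the drawing, C5-C1 forms at one end of the diene and C8-C7 at the other, and a six-membered ring closes. In the product C2-C3 is the double bond, and C3-C5, C8-C2 and C7-C1 are single bonds. So the swapped group stands directly on an atom that gains a bond. Its oxygen is separated from C5 by one carbon.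

Two things are open. What does the swap do to the barrier? And which new bond, if either, shows a difference at the transition state?

What follows is electronic energy at ωB97M-V/def2-TZVP on geometries from B3LYP-D3(BJ)/def2-SVP in the gas phase, with each barrier counted from the separated molecules, wherever nothing else is named. The methyl member has a barrier of 15.8 kcal/mol in electronic energy above the separated molecules at ωB97M-V/def2-TZVP//B3LYP-D3(BJ)/def2-SVP in the gas phase for the methyl member. The methoxymethyl member has a barrier of 14.8 kcal/mol in electronic energy above the separated molecules at ωB97M-V/def2-TZVP//B3LYP-D3(BJ)/def2-SVP in the gas phase for the methoxymethyl member. Side by side, the barrier in electronic energy above the separated molecules at ωB97M-V/def2-TZVP//B3LYP-D3(BJ)/def2-SVP in the gas phase of the methoxymethyl member lies 1.1 kcal/mol below that of the methyl member.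

Now the transition states, with the swapped carbon in view. The group stands on C5, and the bond to read is C5-C1. The methyl member shows lengths of 2.53 Å for C8-C7 and 2.05 Å for C5-C1 at the transition state of the methyl member. The methoxymethyl member shows lengths of 2.57 Å for C8-C7 and 2.03 Å for C5-C1 at the transition state of the methoxymethyl member. By bond order is meant the Wiberg bond order in the IAO basis, at B3LYP-D3(BJ)/def2-SVP. Set side by side, the two members are about the same in the C5-C1 distance, the share of its change in bond order that C8-C7 has made and the share of its change in bond order that C5-C1 has made, all at the transition state.

Now to C8-C7, which joins the other end of the diene to the carbon bearing chlorine and the formyl group. For this bond, C8-C7 at the transition state of the methyl member, 2.53 Å, is shorter than that bond at the transition state of the methoxymethyl member, 2.57 Å.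

Within each member, which of the two new bonds has come further? At the transition state of the methyl member, C5-C1 is further along than C8-C7, and at the transition state of the methoxymethyl member, C8-C7 is less advanced than C5-C1. Where on the path do they stand? The transition state is early in both members.

And where does the step end? The reaction energy in electronic energy between the separate, relaxed molecules of the two sides at ωB97M-V/def2-TZVP//B3LYP-D3(BJ)/def2-SVP in the gas phase for the methyl member, -47.2 kcal/mol, and that for the methoxymethyl member, -48.1 kcal/mol, are about the same.

How far does the barrier gap hang on the method? The barrier in electronic energy above the separated molecules at B3LYP-D3(BJ)/def2-SVP in the gas phase for the methyl member, 8.9 kcal/mol, is higher than that for the methoxymethyl member, 7.2 kcal/mol.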